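The structures as drawn, `C([CH:6]=[CH2:4])Oc1[c:1]c2[C@]3(Cc2cc1OC)COc1c(c(cc(O)c1)O)C3=O>>c12c(C([C@]3(CO2)Cc2c3[c:1]3[CH2:4][CH:6]COc3c(OC)c2)=O)c(cc(c1)O)O`, place the radical on the ring carbon C1. One neighbour of C1 carries the allyloxy group, whose alkene runs from C6 to the terminal methylene carbon C4. The other neighbour belongs to a fused four-membered ring and bears the spiro carbon. One bond forms, C4-C1, and C4-C6 falls to a single bond, which leaves the radical on C6. The drawing shows a six-membered ring closure by an aryl radical on an allyl group.

The forecaster reasoned that aryl radicals were very reactive and that trading a pi bond for a strong carbon-carbon bond was strongly exothermic. From the structures one would expect an early transition state with a long forming bond and little distortion of the alkene. The forecaster judged that attack on a terminal alkene carbon needed only a small intrinsic barrier. It reasoned that the short tether must bend for the alkene terminus to reach the in-plane radical orbital. It also expected a cost from turning the allyl chain out of the plane, since the oxygen lone pair should prefer conjugation with the ring. Freezing the allyl rotors should add to the free energy barrier, and the forecaster concluded that the forming bond would have the length expected for an early aryl radical addition.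

The calculation finds C4-C1 measuring 2.34 Å in the transition state and a C4-C6 distance of 1.34 Å at the transition state. On the forming bond, the guess of 2.31 Å for C4-C1 turned out 0.03 Å too short. The alkene bond is framed by a C4-C6 distance of 1.32 Å at the reactant end of the path and a C4-C6 distance of 1.48 Å at the product end of the path. For the new bond there is a C4-C1 distance of 1.51 Å at the product end.

Now for the height of the step: numbers mean gas-phase free energy (298 K and 1 atm, low modes treated after Grimme), counted from the path's first minimum. Both geometries and energies were obtained with a neural network potential named OrbMol v2. The calculation puts the step at a barrier of 6.2 kcal/mol. The blind guess of 9.0 kcal/mol for the barrier came out 2.8 kcal/mol too high. The overall step carries a -39.2 kcal/mol reaction energy between the minima at either end. The barrier is that of one starting conformer. The potential imitates ωB97M-V with def2-TZVPD.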